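`O=[C:5]([N:3]=[N+:6]=[N-:8])[C:7]1(c2cccc(Cl)c2)CC1>>[N:8]#[N:6].O=[C:5]=[N:3][C:7]1(c2cccc(Cl)c2)CC1`

`COC[C:7]1([C:5](=O)[N:3]=[N+:6]=[N-:8])CC1>>COC[C:7]1([N:3]=[C:5]=O)CC1.[N:6]#[N:8]`

Read from left to right, both reactions drawn here are of one class: each is a Curtius rearrangement.

The single change between the two structures is the group on C7: a 3-chlorophenyl ring in the 3-chlorophenyl member, a methoxymethyl chain in the methoxymethyl member. Each reactant is an acyl azide. The carbonyl carbon C5 carries the oxygen and the azide chain, with N3 bonded to C5, N6 in the middle and N8 at the free end. C5 is also bonded to C7, a carbon of a three-membered ring whose other two members are methylene carbons. C7 thus has four bonds: two inside the ring, one to C5 and one to the varied group.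

The bond changes are the same in both members. C7-N3 forms, C7-C5 breaks and N3-N6 breaks. C5-N3 rises to a double bond, and N6-N8 goes from the double bond drawn in the azide to a triple bond.

The varied group stands directly on C7, an atom that gains a bond to N3 and loses its bond to C5. Its chlorine, at the meta position of the benzene ring, and its ether oxygen, one atom beyond the methylene carbon, lie further off.

Each reaction gives dinitrogen, from N6 and N8, and an isocyanate in which N3 stands between C7 and C5, with the oxygen on C5. The three-membered ring stays intact, and the varied group remains on C7.

A gap is called only where it is larger than 1.0 kcal/mol; electronic energy and the gas phase apply to every barrier here; the two barriers have the same kind of zero: the reactant at its lowest located minimum; one set of geometries, from B3LYP-D3(BJ)/def2-SVP, serves both levels.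

The 3-chlorophenyl member's barrier stands at 38.3 kcal/mol and the methoxymethyl member's at 41.2 kcal/mol at B3LYP-D3(BJ)/def2-SVP: the 3-chlorophenyl member has the lower barrier, by 2.9 kcal/mol.

For the 3-chlorophenyl member the barrier at ωB97M-V/def2-TZVP is 30.6 kcal/mol, for the methoxymethyl member it is 32.3 kcal/mol; the gap is 1.7 kcal/mol, and the lower barrier is the 3-chlorophenyl member's.

With the change of level the 3-chlorophenyl member's barrier moves by -7.7 kcal/mol and the methoxymethyl member's by -8.9 kcal/mol; the gap, the methoxymethyl member's barrier less the 3-chlorophenyl member's, goes from +2.9 kcal/mol to +1.7 kcal/mol: a move of 1.2 kcal/mol.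

Across 238 counted pairs of 183 reactions in this class, the same change of level moves a barrier by 8.3 kcal/mol in the median and a pair's gap by 0.2 kcal/mol, sizes without sign; eight of ten gaps move by 0.9 kcal/mol or less; of the 100 pairs whose gap is called at B3LYP-D3(BJ)/def2-SVP, the order at ωB97M-V/def2-TZVP is the same in 73, the reverse in none and too close to call in 27; this pair is among those counted.

When a further pair of the class is taken up, what the gap is at B3LYP-D3(BJ)/def2-SVP serves as the estimate at ωB97M-V/def2-TZVP, and eight of ten stay within 0.9 kcal/mol of that; a single barrier is another matter: its median move, 8.3 kcal/mol, is at least twice the gap's, 0.2 kcal/mol; how true either level is lies outside these numbers.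

Here the gap moves by 1.2 kcal/mol, which is beyond the allowance of 0.9 kcal/mol; the pair's order holds: the 3-chlorophenyl member has the lower barrier at B3LYP-D3(BJ)/def2-SVP and at ωB97M-V/def2-TZVP.

How often such an estimate holds was counted on some computed cases of the class; for further cases it may hold less often.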